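`C/[N:9]=[C:2](\C)[O:5][c:1]1cccc(-c2ccco2)c1`

In this substrate, C1 is a carbon of a benzene ring and is bonded to O5, and a furan ring stands meta to C1 on the same benzene ring. O5 is bonded in turn to C2, which bears a methyl group and is double-bonded to N9, and N9 bears a second methyl group. The step as drawn is `C/[N:9]=[C:2](\C)[O:5][c:1]1cccc(-c2ccco2)c1>>C[N:9]([C:2](C)=[O:5])[c:1]1cccc(-c2ccco2)c1`. The step drawn here, read from left to right, is a Chapman rearrangement. Comparing the two sides, C1-N9 forms and C1-O5 breaks, so the aryl group passes from oxygen to nitrogen. O5-C2 rises to a double bond, and C2-N9 drops to a single bond. The furan ring and both methyl groups keep their places on the drawn skeleton.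

How high above the reactant does the saddle point of this step lie, and what energy separates the two sides? How far do those numbers differ from one level to another? The saddle point and the minima on both sides were optimised at B3LYP-D3(BJ)/def2-SVP, and each other level named below is a single point on those geometries. The discussion concerns this one saddle point alone. What follows is electronic energy at B3LYP-D3(BJ)/def2-SVP in the gas phase wherever nothing else is named, with each barrier counted from the reactant at its lowest located minimum. The calculation places the step at a barrier of 40.5 kcal/mol in electronic energy above the reactant at its lowest located minimum at B3LYP-D3(BJ)/def2-SVP in the gas phase. The two sides are linked by a -21.3 kcal/mol reaction energy in electronic energy between the separate, relaxed molecules of the two sides at B3LYP-D3(BJ)/def2-SVP in the gas phase.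

Now for the single points, beginning with M06-2X/6-31G(d). This calculation yields a barrier of 43.9 kcal/mol in electronic energy above the reactant at its lowest located minimum at M06-2X/6-31G(d)//B3LYP-D3(BJ)/def2-SVP in the gas phase. For the two sides, it yields a -19.3 kcal/mol reaction energy in electronic energy between the separate, relaxed molecules of the two sides at M06-2X/6-31G(d)//B3LYP-D3(BJ)/def2-SVP in the gas phase. Set against the geometry's own level, going from B3LYP-D3(BJ)/def2-SVP to M06-2X/6-31G(d)//B3LYP-D3(BJ)/def2-SVP, in electronic energy in the gas phase, raises the barrier, counted from the reactant at its lowest located minimum, by 3.4 kcal/mol.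

The remaining level is ωB97X-D/6-311+G(d,p). Here the step carries a barrier of 39.9 kcal/mol in electronic energy above the reactant at its lowest located minimum at ωB97X-D/6-311+G(d,p)//B3LYP-D3(BJ)/def2-SVP in the gas phase. The two sides are linked by a -23.6 kcal/mol reaction energy in electronic energy between the separate, relaxed molecules of the two sides at ωB97X-D/6-311+G(d,p)//B3LYP-D3(BJ)/def2-SVP in the gas phase. Set against the geometry's own level once more, going from B3LYP-D3(BJ)/def2-SVP to ωB97X-D/6-311+G(d,p)//B3LYP-D3(BJ)/def2-SVP, in electronic energy in the gas phase, moves the barrier, counted from the reactant at its lowest located minimum, by 0.7 kcal/mol, which counts as about the same.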